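What has to happen to the bonds for `C[CH:2]([OH:7])[NH:8][C:1](=O)O>>[H]/[N:8]=[CH:2]/C.O=[C:1](O)[OH:7]` to take place?

One bond has to be made and two have to be broken: C1-O7 forms, while N8-C1 and C2-O7 break. A class means here the same pattern of bonds that form, break or change their order, between the same elements; its members are steps of two public data sets, computed anew.

Let us read the reactant, `C[CH:2]([OH:7])[NH:8][C:1](=O)O`, atom by atom. It is one open chain, neutral as drawn, and no second molecule enters the step. C1 is the carbon of a carbamic acid group: it holds a doubly bonded oxygen, a hydroxyl group and N8. N8 bears one hydrogen and links C1 to C2. C2 is a saturated carbon with four different neighbours: a methyl group, one hydrogen, N8 and the hydroxyl oxygen O7. So C2 holds both a nitrogen and an oxygen.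

O7 and C1 share no bond in the reactant; between them the chain runs through C2 and N8. O7 leaves C2 and ends on C1, keeping its own hydrogen. At the saddle point the reacting atoms C2, N8, C1 and O7 form a ring of four atoms. One further bond changes: C2-N8, drawn single in the reactant, rises to a double bond. The hydrogens on N8 and C2 stay on their atoms, and so do the methyl group on C2 and the doubly bonded oxygen and the hydroxyl group on C1.

The one chain comes apart into two neutral molecules. One is the imine `[H]/[N:8]=[CH:2]/C`, new in it the C2-N8 double bond, with C2 now bearing the methyl group and one hydrogen. The other is carbonic acid, `O=[C:1](O)[OH:7]`, where C1 now bears three oxygens.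

Gas phase, electronic energies, barriers from the minimum at the reactant end of the path; the geometries come from B3LYP-D3(BJ)/def2-SVP.

The barrier of this step: 64.2 kcal/mol at B3LYP/def2-SVP; 63.6 kcal/mol at B3LYP-D3(BJ)/def2-SVP; the move, -0.6 kcal/mol.

Over 143 steps of the class, computed alike, that change has a median of -0.3 kcal/mol; its middle eight tenths run from -1.0 kcal/mol to +0.3 kcal/mol: this step lies inside that span.

Between B3LYP/def2-SVP and B3LYP-D3(BJ)/def2-SVP the class's median move is small, -0.3 kcal/mol: on a next step of this class computed alike it is the allowance that counts: 0.7 kcal/mol around the barrier at B3LYP/def2-SVP with the median added, as in eight of ten or more of these steps.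

This step's own sum, 63.9 kcal/mol, misses its barrier at B3LYP-D3(BJ)/def2-SVP by 0.3 kcal/mol: within the allowance; without the median added the miss is 0.6 kcal/mol; this step is itself among the 143 steps counted.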